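Student: Which bonds change in this step, and what does its computed barrier say about a further step of the same class?

Tutor: Let us begin with the groups that sit on the reacting atoms, and the drawing gives them all: `CCC(=O)[N-:2][N+:7](C)=[CH2:4].c1csc([C:6]#[CH:5])c1>>CCC(=O)[N:2]1[N:7](C)[CH2:4][C:6](c2cccs2)=[CH:5]1`.

The step drawn here, read from left to right, is a 1,3-dipolar cycloaddition of an azomethine imine to an alkyne.

In the azomethine imine, N2 carries a formal negative charge and bears a propanoyl group. N7, bonded to N2, carries a formal positive charge and bears a methyl group. C4 is a methylene end, double-bonded to N7. In the alkyne, C5 and C6 are the two carbons of the triple bond. C5 is the terminal carbon and bears one hydrogen, while C6 bears a thiophene ring, joined through the ring carbon next to sulfur. Two bonds form: C4-C6 joins the methylene end to the carbon with the thiophene ring, and N2-C5 joins the acylated nitrogen to the terminal carbon. C4-N7 drops to a single bond, and C6-C5 drops to a double bond. N2 and N7 are formally neutral in the product. That product is a five-membered ring, with its two nitrogens adjacent.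

The level is B3LYP-D3(BJ)/def2-SVP throughout, and the kind of energy is electronic; as its zero a barrier has the separated molecules; every structure stays as optimised in the gas phase; a solvent model changes the energy alone. From the gas phase to a conductor-like polarizable continuum model of toluene this step's barrier goes from 7.9 kcal/mol to 9.3 kcal/mol, a shift of +1.4 kcal/mol with the change of medium. Across the 187 steps counted in this class, the shifts centre on a median of +1.7 kcal/mol, with eight of ten inside +1.0 kcal/mol to +3.0 kcal/mol; this step is one of the counted; it lies within that span. If a further step of this class is in question, the barrier in the conductor-like model of toluene is estimated as the one in the gas phase plus 1.7 kcal/mol; the margin that goes with the estimate is 1.3 kcal/mol, the farthest that the span runs from its median; the margin is on the shift alone, not on how true the continuum model is; more than half of the median shift is margin here (1.3 kcal/mol of 1.7 kcal/mol): the direction carries to a further step, the size much less so. On the present step 7.9 kcal/mol plus 1.7 kcal/mol comes out at 9.6 kcal/mol; in the conductor-like model of toluene the calculation finds 9.3 kcal/mol, and that leaves 0.3 kcal/mol, inside the margin; the barrier in the gas phase, left as it is, lies 1.4 kcal/mol from the value computed in the conductor-like model of toluene.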